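`C/C(=N\O)[C@@H:4]1[O:2][CH2:9]1`

Notes to self on an oxirane with an oxime right beside the ring. C4 sits in the three-membered ring and bears H4 and the oxime carbon; that oxime carbon carries a methyl group and a double bond to a nitrogen with a hydroxyl group on it. O2 is the ring oxygen. C9 is the methylene end of the ring, with two hydrogens of its own and nothing else outside the ring. The reaction as drawn: `C/C(=N\O)[C@@H:4]1[O:2][CH2:9]1>>C/C(=N\O)[C-:4]=[O+:2][CH3:9]`. What is called its class here: steps of two public data sets, computed anew, whose bonds form, break and change in order between the same elements and in the same pattern as this one's.

The reactant has no formal charges, and C4 is a stereocentre as drawn. The changes all sit on the ring atoms. H4 crosses between the two ring carbons: C4-H4 breaks and C9-H4 forms. C4-C9 breaks as well, and that opens the ring. C4-O2 rises to a double bond. So two bonds break, one forms and one changes its order, while O2 stays attached to both carbons on both sides of the drawing. The oxime part is drawn the same on both sides, still attached to C4 through the oxime carbon. New in the product: O2 now bears a methyl group, and it carries a formal positive charge; C4 has lost its hydrogen and its stereocentre, bears the oxime carbon and the double bond to O2, and carries a formal negative charge. At the saddle point, three of the four named atoms form a ring, and a bond that changes lies outside it.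

Counted from the minimum at the reactant end of the path: electronic energies, gas phase, geometries from B3LYP-D3(BJ)/def2-SVP throughout. At B3LYP/def2-SVP this step's barrier is 78.7 kcal/mol, at B3LYP-D3(BJ)/def2-SVP 78.4 kcal/mol: a move by -0.3 kcal/mol. For that change the class's median is -0.3 kcal/mol over 223 steps computed alike; eight of ten lie between -0.6 kcal/mol and +0.2 kcal/mol; this step lies inside that span. The class's median move, -0.3 kcal/mol, is small: what counts on a next step of this class computed alike is the allowance: the barrier at B3LYP/def2-SVP with the median added came within 0.5 kcal/mol of the barrier at B3LYP-D3(BJ)/def2-SVP in eight of ten or more of these steps. For this step too the sum came within the allowance: 78.4 kcal/mol, 0.0 kcal/mol from its barrier at B3LYP-D3(BJ)/def2-SVP; taken as it is, the barrier at B3LYP/def2-SVP misses that at B3LYP-D3(BJ)/def2-SVP by 0.3 kcal/mol; this step is one of the 223 steps counted.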